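`COC(=O)[N-:1]/[N+:9](C)=[N:6]/C.c1coc([C:2]#[CH:5])c1`

A methoxycarbonyl group on N1, methyl groups on N9 and N6, a furan ring on C2 and a single hydrogen on C5: these are the groups at the reacting atoms of `COC(=O)[N-:1]/[N+:9](C)=[N:6]/C.c1coc([C:2]#[CH:5])c1>>COC(=O)[N:1]1[N:9](C)[N:6](C)[C:2](c2ccco2)=[CH:5]1`. As drawn, from left to right, this step is a 1,3-dipolar cycloaddition of an azimine to an alkyne. The azimine `C/[N:6]=[N+:9](\C)[N-:1]C(=O)OC` is an open chain of three nitrogens, N1, N9 and N6. N1 is one end of the chain and bears the formal negative charge; the carbonyl carbon of the ester group is bonded directly to it, and the oxygen of that ester carries a methyl group. N9, the middle atom, bears the formal positive charge and a methyl group, and is joined to N1 by a single bond and to N6 by a double bond. N6, the other end, is uncharged and carries the second methyl group on the chain. The alkyne `[CH:5]#[C:2]c1ccco1` has its triple bond between C2 and C5. C5 is the terminal carbon, and C2 is attached to the furan ring at the ring carbon next to the ring oxygen. Two bonds form in this step: N6-C2 joins the methyl-bearing end of the chain to the furan-bearing carbon, and N1-C5 joins the ester-bearing end to the terminal carbon. N6-N9 drops to a single bond, and C2-C5 drops to a double bond. N9-N1 is drawn as a single bond on both sides of the arrow. At the saddle point the reacting atoms form a ring of five atoms. The product `COC(=O)[N:1]1[CH:5]=[C:2](c2ccco2)[N:6](C)[N:9]1C` is neutral and holds a new ring of three nitrogens and two carbons, with N1 now bonded to C5 and N6 now bonded to C2. Counted from the separated molecules: electronic energies, gas phase, geometries from B3LYP-D3(BJ)/def2-SVP throughout. 4.5 kcal/mol at B3LYP-D3(BJ)/def2-SVP, 9.8 kcal/mol at B3LYP-D3(BJ)/def2-TZVP: this step's barrier moves by +5.3 kcal/mol between the two. Of its class 255 steps are computed alike: for them that move has a median of +5.2 kcal/mol, and eight of ten lie between +3.7 kcal/mol and +6.3 kcal/mol: this step lies inside that span. What to allow for on a next step of this class computed alike: 1.5 kcal/mol around the barrier at B3LYP-D3(BJ)/def2-SVP with the class's median added, as in eight of ten or more of these steps. This step's own sum, 9.7 kcal/mol, misses its barrier at B3LYP-D3(BJ)/def2-TZVP by 0.1 kcal/mol: within the allowance.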